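Across `C[Si](C)(C)C/[N:2]=[CH:5]/[CH:8]=[C:9](/C)[CH3:4]>>C[Si](C)(C)C[NH:2]/[CH:5]=[CH:8]\[C:9](C)=[CH2:4]`, H4-N2 forms and H4-C4 breaks. As drawn, from left to right, this step is a [1,5] sigmatropic shift of hydrogen from a methyl group, cis to the imine carbon and facing the lone pair of nitrogen, to the nitrogen of a 1-azadiene, giving a dienamine. The reactant, `CC(C)=C/C=N/C[Si](C)(C)C`, is an open-chain conjugated imine, with C5-N2 drawn as a double bond and C9-C8 as a further double bond, joined through the single bond C8-C5. The product, `[CH2:4]=[C:9](C)/[CH:8]=[CH:5]\[NH:2]C[Si](C)(C)C`, is an open-chain isomer of the reactant, a secondary amine whose nitrogen carries a conjugated diene. Neither side bears a formal charge. H4 is one of the three hydrogens on C4, a methyl carbon in the reactant; in the product the former H4 is bonded to N2, and C4 is a methylene end with two hydrogens. The atoms N2, C5, C8, C9 and C4 form the five-atom chain whose two ends exchange H4. C4-C9 rises to a double bond, and C8-C5 rises to a double bond. C9-C8 drops to a single bond, and C5-N2 drops to a single bond. In the product, N2 and C9 stand cis across C8-C5. N2 bears a trimethylsilylmethyl group on both sides, and C9 bears a methyl group beside C4. Both reaction energies are taken between the reactant and the product, each at its lowest located minimum, the reactant side's energy being taken off the product side's; energies, geometries and harmonic frequencies alike come from B3LYP-D3(BJ)/def2-SVP, gas phase; throughout this class one molecule becomes another; free energies are for ideal gases at 298.15 K, each species at 1 atm. A correction of +2.1 kcal/mol leads from this step's reaction energy of 5.0 kcal/mol in electronic energy to 7.1 kcal/mol in free energy. +1.4 kcal/mol is the entropy term by itself: with the count of molecules unchanged, translation carries over and rotation nearly so; the rest of the correction, +0.7 kcal/mol, is zero-point energy and thermal enthalpy. Across all classes, over 14,077 computed steps in which one molecule becomes another (none larger than 26 non-hydrogen atoms), the median of the corrections is 0.0 kcal/mol and four in five fall between -1.7 kcal/mol and +2.8 kcal/mol; a step of an unknown class can go by its electronic reaction energy alone, give or take 2.8 kcal/mol. The 71 steps counted for this class have their median correction at +1.2 kcal/mol, and four in five of the corrections lie between +0.7 kcal/mol and +2.0 kcal/mol; this step lies over that range. Knowing the class sharpens the estimate: add 1.2 kcal/mol to the electronic reaction energy of a further step to reach the one in free energy, margin 0.8 kcal/mol, that range's farthest reach from its median; neither margin says how accurate a reaction energy is at this level: each measures the spread of the correction. This step by the coarser rule: 5.0 kcal/mol unchanged, against 7.1 kcal/mol from the calculation, a gap of 2.1 kcal/mol, inside that rule's margin of 2.8 kcal/mol. Worked with the class's median, 5.0 kcal/mol plus 1.2 kcal/mol comes to 6.2 kcal/mol, 0.9 kcal/mol from the computed 7.1 kcal/mol, outside the class's margin of 0.8 kcal/mol; here the class's rule comes nearer.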